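`[Cl:1][C:5][Cl:3].C[C:6](C)=[CH:4]C(=O)C(F)(F)F`

Which bonds have to be made here? You need C5-C6 and C5-C4, two new bonds at one carbon, and you can read them off the labelled reaction: `[Cl:1][C:5][Cl:3].C[C:6](C)=[CH:4]C(=O)C(F)(F)F>>C[C:6]1(C)[C@@:5]([Cl:1])([Cl:3])[C@H:4]1C(=O)C(F)(F)F`. As drawn, from left to right, this step is an addition of a singlet carbene to an alkene (cyclopropanation).

What stands on the left side? You have two molecules there. One is dichlorocarbene, `[Cl:1][C:5][Cl:3]`, whose carbon C5 carries Cl1 and Cl3 and has no bond to any further atom. The other is `C[C:6](C)=[CH:4]C(=O)C(F)(F)F`, a ketone with a carbon-carbon double bond, C6-C4, next to its carbonyl group. What sits at the ends of that double bond? C6 bears two methyl groups. C4 bears one hydrogen and the carbonyl group, whose carbon also holds a trifluoromethyl group. Neither molecule carries a formal charge.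

And the right side? You have one molecule, `CC1(C)[C@H](C(=O)C(F)(F)F)C1(Cl)Cl`. It contains a three-membered ring of carbon atoms. Its ring atoms are C4, C5 and C6, and C5 now has four bonds. Which bond is gone? As drawn, no bond breaks outright: C6-C4 drops to a single bond and forms the third side of the ring. C4 is drawn with a defined configuration in the product.

Geometries, harmonic frequencies and energies are all computed at B3LYP-D3(BJ)/def2-SVP in the gas phase; throughout this class two molecules become one; the two reaction energies told here are taken between the separate, relaxed molecules of the two sides, as the product side's energy less the reactant side's. This step's reaction energy is -65.5 kcal/mol in electronic energy and -61.5 kcal/mol with zero-point energy: a correction of +4.0 kcal/mol. Every vibration keeps some energy even at absolute zero, its zero-point energy; two molecules end as one, so free motion has turned into further vibrations, and the product side holds more zero-point energy. Class aside, over 22,029 computed steps in which two molecules become one, none larger than 28 non-hydrogen atoms, around a median of +4.5 kcal/mol, four in five of the corrections lie from +3.4 kcal/mol to +5.6 kcal/mol; where no class is known, add 4.5 kcal/mol to the electronic reaction energy and keep a margin of 1.1 kcal/mol. That count is mostly of cycloadditions, though, and a whole class of any kind can lie outside its margin. Narrowed to this class (134 counted steps) the median correction is +4.0 kcal/mol and four in five fall between +3.6 kcal/mol and +4.3 kcal/mol; this step lies inside that range. The finer rule puts the reaction energy with zero-point energy of a further step of the class at its electronic reaction energy plus 4.0 kcal/mol, margin 0.4 kcal/mol, that range's farthest reach from its median; a margin here is on the correction alone, not on the reaction energy's own accuracy. Worked on this step, the rule by the count of molecules gives -61.0 kcal/mol; computed: -61.5 kcal/mol; 0.5 kcal/mol apart, inside the count's margin of 1.1 kcal/mol. The class's rule on this step: -65.5 kcal/mol plus 4.0 kcal/mol gives -61.5 kcal/mol, which is the computed value to the tenth; here the class's rule comes nearer.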